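`N#C[C:1]1=[C:8](c2ccccc2F)[C@H:7]2O[C@@H:5]1[CH:4]=[CH:3]2>>N#C[c:1]1[c:8](-c2ccccc2F)[cH:7]o[cH:5]1.[CH:3]#[CH:4]`

`N#C[C:1]1=[C:8]([N+](=O)[O-])[C@H:7]2O[C@@H:5]1[CH:4]=[CH:3]2>>N#C[c:1]1[c:8]([N+](=O)[O-])[cH:7]o[cH:5]1.[CH:3]#[CH:4]`

One class holds both reactions shown: taken from left to right as drawn, either one is a retro-Diels-Alder loss of an alkyne from a 7-oxanorbornadiene to a furan.

The 2-fluorophenyl member and the nitro member differ in one group, the one on C8: the 2-fluorophenyl member carries there a phenyl ring with fluorine on the carbon next to the point of attachment, the nitro member a nitro group bound through its nitrogen. On the left-hand side of each reaction stands one bicyclic molecule: a six-membered carbon ring of C1, C8, C7, C3, C4 and C5, with double bonds C8-C1 and C4-C3, and an oxygen linking C5 and C7. On the right-hand side stand two molecules: a furan, whose five-membered ring holds C1, C8, C7, C5 and the oxygen, and acetylene, made of C3 and C4. In both reactions C7-C3 and C5-C4 break. The two carbons of acetylene are joined by a triple bond. In the furan, written with alternating bonds, C7-C8 and C1-C5 rise to double bonds and C8-C1 drops to a single bond. The changed group stands on C8 on both sides. Neither broken bond ends on C8, which is bonded to C7, one end of C7-C3. C8 is itself an end of C7-C8 and C8-C1. The fluorine of the 2-fluorophenyl member stands further off, on the phenyl ring.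

What is compared throughout is the reaction energy at B3LYP-D3(BJ)/def2-SVP in the gas phase; neither kind of energy has structures of its own: structures and harmonic frequencies are those of B3LYP-D3(BJ)/def2-SVP; lower means more negative or less positive, and a lower member is named only where the two differ by more than 1.0 kcal/mol; both reaction energies are defined alike: the difference between the separate, relaxed molecules of the two sides, with the left-hand side subtracted; free energy is meant at 298.15 K, with each molecule as an ideal gas at 1 atm; both reactions split one molecule into two; the entropy gained with the new free motion enters only the free energy, with a minus sign.

In electronic energy the 2-fluorophenyl member shows a reaction energy of 19.4 kcal/mol, the nitro member one of 16.8 kcal/mol; the difference comes to 2.6 kcal/mol, and the lower value belongs to the nitro member.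

In free energy the reaction energy of the 2-fluorophenyl member is 4.1 kcal/mol and that of the nitro member 2.0 kcal/mol; the two differ by 2.1 kcal/mol, with the nitro member the lower.

Run the nitro member's reaction forwards and the 2-fluorophenyl member's backwards, on paper: the energy of that exchange is the nitro member's reaction energy less the 2-fluorophenyl member's.

The step from electronic energy to free energy changes the reaction energy of the 2-fluorophenyl member by -15.3 kcal/mol and that of the nitro member by -14.8 kcal/mol; the difference reads -2.6 kcal/mol in electronic energy and -2.1 kcal/mol in free energy and so changes by 0.5 kcal/mol.

The count for this class covers 202 pairs built from 157 reactions: a reaction energy shifts by 15.3 kcal/mol in the median, a difference by 0.3 kcal/mol (sizes only); eight in ten differences change by 1.3 kcal/mol at most; ranking is possible in electronic energy for 108 pairs: in free energy the ranking comes out the same in 94, opposite in none, too close to call in 14; that count includes this pair.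

On a further pair from this class, no correction is applied: the difference in electronic energy is taken over in free energy, and eight times out of ten that misses by 1.3 kcal/mol or less; the ranking is kept in 94 of 108 ranked pairs; one reaction energy alone shifts by 15.3 kcal/mol in the median, at least double the 0.3 kcal/mol of a difference; the accuracy of the harmonic treatment is not what these counts test.

For this pair the rule is off by 0.5 kcal/mol, a miss within the 1.3 kcal/mol that covers eight pairs in ten; and the nitro member keeps the lower reaction energy from electronic energy to free energy.

How often such an estimate holds was counted on some computed cases of the class; for further cases it may hold less often.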